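Six atoms make up the ring in which the bonds change at the saddle point, and the labels in the drawn reaction mark them: `C[C:8](=[CH2:9])[C:1](F)=[CH2:4].CCOC(=O)C[CH:7]=[O:6]>>CCOC(=O)C[C@@H:7]1[CH2:4][C:1](F)=[C:8](C)[CH2:9][O:6]1`. That ring runs C4, C1, C8, C9, O6, C7 and back to C4, and the saddle point in question is the exo one. As drawn, from left to right, this step is a hetero-Diels-Alder reaction of a diene with a heterodienophile.

Look at the two partners as a synthetic chemist would. The diene `[CH2:9]=[C:8](C)[C:1](=[CH2:4])F` carries the fluorine on C1 and a methyl group on C8, with methylene ends at C4 and C9. The other partner, `CCOC(=O)C[CH:7]=[O:6]`, has its aldehyde group at C7 and O6, and a methylene with the ethyl ester group hangs on C7. Two bonds form: C4-C7 and C9-O6. C4-C1 drops to a single bond, C8-C9 drops to a single bond, C7-O6 drops to a single bond, and C1-C8 rises to a double bond. The product, `CCOC(=O)C[C@@H:7]1[CH2:4][C:1](F)=[C:8](C)[CH2:9][O:6]1`, is a six-membered ring holding O6, with the fluorine still on C1 and the methyl group still on C8.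

A barrier quoted for a reaction like this one is always a barrier at some level. The saddle point and the minima on both sides were optimised at B3LYP-D3(BJ)/def2-SVP, and each other level is a single point on those geometries. How far does the barrier differ when the level changes? And how far does the reaction energy differ? Here the level is B3LYP-D3(BJ)/def2-SVP in the gas phase, energies are told in electronic energy and a barrier is measured from the separated molecules, save where something else is named.

Take the shifts one functional after another, and then the basis set. To start with, from B3LYP-D3(BJ)/def2-SVP to B3LYP/6-31G(d)//B3LYP-D3(BJ)/def2-SVP the barrier, counted from the separated molecules, rises by 7.0 kcal/mol (this shift includes the effect of dropping the dispersion correction); both barriers are in electronic energy in the gas phase. Next, from B3LYP-D3(BJ)/def2-SVP to B3LYP-D3(BJ)/6-31G(d)//B3LYP-D3(BJ)/def2-SVP the barrier, counted from the separated molecules, moves by 0.8 kcal/mol: the two values count as about the same; both barriers are in electronic energy in the gas phase. The third single point brings a change of functional: from B3LYP-D3(BJ)/def2-SVP to M06-2X/6-31G(d)//B3LYP-D3(BJ)/def2-SVP the barrier, counted from the separated molecules, rises by 3.0 kcal/mol; both barriers are in electronic energy in the gas phase. With the last one the basis set changes too, and from B3LYP-D3(BJ)/def2-SVP to M06-2X/def2-TZVP//B3LYP-D3(BJ)/def2-SVP the barrier, counted from the separated molecules, rises by 7.5 kcal/mol; both barriers are in electronic energy in the gas phase.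

For the barriers themselves, with the geometry's own level at the head and the others in the same order, the barrier in electronic energy above the separated molecules in the gas phase, always with the saddle point and the minima on both sides as optimised at B3LYP-D3(BJ)/def2-SVP, comes to 15.5 kcal/mol at B3LYP-D3(BJ)/def2-SVP, 22.5 kcal/mol at B3LYP/6-31G(d), 14.7 kcal/mol at B3LYP-D3(BJ)/6-31G(d), 18.5 kcal/mol at M06-2X/6-31G(d) and 23.0 kcal/mol at M06-2X/def2-TZVP.

Now the other end of the path, the product against the two starting molecules. The calculation opens with a reaction energy of -30.1 kcal/mol between the separate, relaxed molecules of the two sides, in electronic energy at B3LYP-D3(BJ)/def2-SVP in the gas phase. The first single point carries a reaction energy of -23.6 kcal/mol between the separate, relaxed molecules of the two sides, in electronic energy at B3LYP/6-31G(d)//B3LYP-D3(BJ)/def2-SVP in the gas phase. The second carries a reaction energy of -29.8 kcal/mol between the separate, relaxed molecules of the two sides, in electronic energy at B3LYP-D3(BJ)/6-31G(d)//B3LYP-D3(BJ)/def2-SVP in the gas phase. The third carries a reaction energy of -35.3 kcal/mol between the separate, relaxed molecules of the two sides, in electronic energy at M06-2X/6-31G(d)//B3LYP-D3(BJ)/def2-SVP in the gas phase. The fourth closes the series with a reaction energy of -29.5 kcal/mol between the separate, relaxed molecules of the two sides, in electronic energy at M06-2X/def2-TZVP//B3LYP-D3(BJ)/def2-SVP in the gas phase.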